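`CC(C)[CH2:1][C:7]1([N+:9](=[O:8])[O-:6])CCCC1`

Study note to self: one saddle point, and all the numbers that get called its barrier.

Start with the drawing. C7 is a ring carbon and holds the nitro group through C7-N9, with O6 and O8 both on N9. Next to it sits C1, a methylene carbon carrying an isopropyl group and the hydrogen H1. The ring as drawn has five carbons. Here is the step: `CC(C)[CH2:1][C:7]1([N+:9](=[O:8])[O-:6])CCCC1>>CC(C)[CH:1]=[C:7]1CCCC1.[N:9](=[O:8])[OH:6]`.

The step drawn here, read from left to right, is a five-centre loss of nitrous acid from a nitroalkane.

Reading the two sides against each other, H1-C1 breaks, H1-O6 forms and C7-N9 breaks, which makes two bonds lost and one new. C1-C7 rises to a double bond, and the alkene stays behind with the ring still closed. The other product is the small acid, carrying the former H1 on O6.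

What is open? How high does the saddle point stand above the reactant, and does one number answer that? What becomes of the barrier with another kind of energy, with another level on the same geometries, with a continuum around the molecule?

A convention comes first, for everything below: unless the sentence names something else, read every energy as electronic energy at ωB97M-V/def2-TZVP on geometries from B3LYP-D3(BJ)/def2-SVP in the gas phase and every barrier as measured from the reactant at its lowest located minimum. On that footing the step has a 44.5 kcal/mol barrier above the reactant at its lowest located minimum, in electronic energy at ωB97M-V/def2-TZVP//B3LYP-D3(BJ)/def2-SVP in the gas phase.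

Now the kind of energy, one stop at a time. With the vibrational ground state counted, the step shows a 39.0 kcal/mol barrier above the reactant at its lowest located minimum, in electronic energy with zero-point energy at ωB97M-V/def2-TZVP//B3LYP-D3(BJ)/def2-SVP in the gas phase. Enthalpy is the next stop, and it comes with a 39.4 kcal/mol barrier above the reactant at its lowest located minimum, in enthalpy at ωB97M-V/def2-TZVP//B3LYP-D3(BJ)/def2-SVP in the gas phase. Free energy brings a 38.1 kcal/mol barrier above the reactant at its lowest located minimum, in free energy (harmonic, 1 atm) at ωB97M-V/def2-TZVP//B3LYP-D3(BJ)/def2-SVP in the gas phase. Giving the low modes their own treatment yields a 38.4 kcal/mol barrier above the reactant at its lowest located minimum, in free energy (low modes after Grimme, 1 atm) at ωB97M-V/def2-TZVP//B3LYP-D3(BJ)/def2-SVP in the gas phase. Back at the geometry's own level, the barrier, counted from the reactant at its lowest located minimum, falls by 6.1 kcal/mol when free energy (low modes after Grimme, 1 atm) takes the place of electronic energy at B3LYP-D3(BJ)/def2-SVP in the gas phase.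

The standard state of a free energy for a dissolved species is the reference concentration at which each species is counted, given per litre in place of a pressure. On that molar footing the saddle point carries a 38.1 kcal/mol barrier above the reactant at its lowest located minimum, in free energy (harmonic, 1 M) at ωB97M-V/def2-TZVP//B3LYP-D3(BJ)/def2-SVP in the gas phase. The counterpart with treated low modes is a 38.4 kcal/mol barrier above the reactant at its lowest located minimum, in free energy (low modes after Grimme, 1 M) at ωB97M-V/def2-TZVP//B3LYP-D3(BJ)/def2-SVP in the gas phase.

Next, keep the structures and swap the level: one set of structures, the saddle point and the minima on both sides as optimised at B3LYP-D3(BJ)/def2-SVP, gives a barrier in electronic energy above the reactant at its lowest located minimum in the gas phase of 41.3 kcal/mol at B3LYP-D3(BJ)/def2-SVP, 50.7 kcal/mol at M06-2X/6-31G(d), 46.7 kcal/mol at M06-2X/def2-TZVP, 44.0 kcal/mol at ωB97X-D/def2-TZVP and 44.5 kcal/mol at ωB97M-V/def2-TZVP. Each level also has its shift to write down. Set against B3LYP-D3(BJ)/def2-SVP, M06-2X/6-31G(d)//B3LYP-D3(BJ)/def2-SVP raises the barrier, counted from the reactant at its lowest located minimum, by 9.4 kcal/mol; both barriers are in electronic energy in the gas phase. Next, set against B3LYP-D3(BJ)/def2-SVP, M06-2X/def2-TZVP//B3LYP-D3(BJ)/def2-SVP raises the barrier, counted from the reactant at its lowest located minimum, by 5.4 kcal/mol; both barriers are in electronic energy in the gas phase. And set against B3LYP-D3(BJ)/def2-SVP, ωB97X-D/def2-TZVP//B3LYP-D3(BJ)/def2-SVP raises the barrier, counted from the reactant at its lowest located minimum, by 2.7 kcal/mol; both barriers are in electronic energy in the gas phase.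

The medium comes last, with two continuum models for each of two solvents. Take one solvent: at B3LYP-D3(BJ)/def2-SVP, in electronic energy, a conductor-like polarizable continuum model of acetonitrile in place of the gas phase lowers the barrier, counted from the reactant at its lowest located minimum, by 1.5 kcal/mol. Its second model goes with this entry: at B3LYP-D3(BJ)/def2-SVP, in electronic energy, the SMD (solvation model based on density) continuum model of acetonitrile in place of the gas phase lowers the barrier, counted from the reactant at its lowest located minimum, by 1.2 kcal/mol. Over to the other solvent, at B3LYP-D3(BJ)/def2-SVP, in electronic energy, a conductor-like polarizable continuum model of toluene in place of the gas phase moves the barrier, counted from the reactant at its lowest located minimum, by 0.8 kcal/mol: the two values count as about the same. Its second model completes the set: at B3LYP-D3(BJ)/def2-SVP, in electronic energy, the SMD (solvation model based on density) continuum model of toluene in place of the gas phase moves the barrier, counted from the reactant at its lowest located minimum, by 0.6 kcal/mol: the two values count as about the same.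

Where does the step lead?

The path carries a reaction energy that comes to 13.9 kcal/mol between the minima at the two ends of the path, in electronic energy at ωB97M-V/def2-TZVP//B3LYP-D3(BJ)/def2-SVP in the gas phase.

It also carries a reaction energy that comes to 16.1 kcal/mol between the minima at the two ends of the path, in electronic energy at B3LYP-D3(BJ)/def2-SVP in the gas phase.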